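The ring of reacting atoms at the saddle point of this step holds five atoms, and the reaction as drawn names them: `C[N-:5][N+:3]#[C:1]C(F)(F)F.O=C(C(F)(F)F)[CH:8]=[CH2:4]>>C[N:5]1[N:3]=[C:1](C(F)(F)F)[CH2:4][C@@H:8]1C(=O)C(F)(F)F`. One partner, `C[N-:5][N+:3]#[C:1]C(F)(F)F`, brings the chain N5, N3, C1. N5 carries the methyl group and a formal negative charge, N3 carries a formal positive charge, and C1, joined to N3 by a triple bond, carries a trifluoromethyl group. The other partner, `[CH2:4]=[CH:8]C(=O)C(F)(F)F`, brings a carbon-carbon double bond: C4 is its methylene end, and C8 is the carbon that bears the trifluoroacetyl group. The two ends of the chain meet the two ends of that double bond. C1-C4 forms and N5-C8 forms, so two new bonds close the ring. In the same step C1-N3 drops to a double bond and C4-C8 drops to a single bond. The product, `C[N:5]1[N:3]=[C:1](C(F)(F)F)[CH2:4][C@@H:8]1C(=O)C(F)(F)F`, is a ring of five atoms as drawn, and the formal charges on N5 and N3 are gone from it. In that ring C4 is a methylene carbon between C1 and C8, while C8 holds one hydrogen and the ketone group and is drawn as a stereocentre. The carbon-oxygen double bond of the ketone and both trifluoromethyl groups are drawn alike on the two sides, so none of them is among the bonds that change. The saddle point of the step has the ketone's carbonyl group s-trans to the reacting C4-C8 double bond. How high does it stand? Energies are electronic, at B3LYP-D3(BJ)/def2-SVP; the barrier is counted from the complex of the two partners; each number in a solvent rests on single points at the gas-phase geometries and is set against the gas phase; 0.5 kcal/mol or less counts as about the same. For the passage through this saddle point the calculation finds a barrier of 2.8 kcal/mol in the gas phase. In the conductor-like model acetonitrile lowers the barrier by 0.7 kcal/mol and toluene lowers it by 0.3 kcal/mol: the second counts as about the same as in the gas phase. In SMD acetonitrile lowers the barrier by 0.5 kcal/mol and toluene lowers it by 0.1 kcal/mol: both count as about the same as in the gas phase. Which of the two continuum models is used, the conductor-like one or SMD, moves the barrier by no more than 0.5 kcal/mol for either solvent. N3 stands between N5 and C1 in both the reactant and the product, and N5-N3 is drawn as a single bond on both sides. Charges are IAO charges. The labelled atoms are N5, N3 and C1 of the chain and C4 and C8 of the carbon-carbon double bond: at them C1-C4 and N5-C8 form, C1-N3 drops to a double bond, and C4-C8 drops to a single bond. The labelled atoms bear 0.12 e less charge, whatever its sign, at the transition state than at the reactant end of the path. Of every 100 steps computed alike whose labelled atoms bear over 0.10 e less charge, signs aside, at the transition state, acetonitrile in the conductor-like model lowers the barrier in 31, leaves it about the same in 36 and raises it in 33: this step is one of the 31 with the lower barrier; in SMD acetonitrile leaves this step's barrier about the same.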